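`CCC[C@@H]1C[C@:6]2(C)[N:9]=[CH:5][C@H:3]1[N:7]=[N:1]2`

Bonds to break: C6-N1 and N7-C3, the two links that hold the N1-N7 unit in `CCC[C@@H]1C[C@:6]2(C)[N:9]=[CH:5][C@H:3]1[N:7]=[N:1]2`. N1-N7 is drawn double and ends as the triple bond of `N#N`. Three more changes come in the same step, in the ring left behind: C6-N9 rises to a double bond, C3-C5 rises to a double bond, and C5-N9 drops to a single bond.

Reading the drawing: C6 and C3 are bridgeheads, linked by three two-atom bridges, namely N1-N7, C5-N9 and a two-carbon bridge with the propyl group on the carbon next to C3. C6 also carries the methyl group. With nitrogen gone, a six-membered ring remains, `CCC[C@H]1C=CN=C(C)C1`, and the propyl group is still on it.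

The saddle point and the minima on both sides were optimised at B3LYP-D3(BJ)/def2-SVP in gas phase. Every other level here is a single point on those geometries. Open questions for later me: how high is the barrier for this loss of nitrogen, how far does that number differ from level to level, and what becomes of the reaction energy across the same levels?

One convention to fix: unless something else is named, an energy here is an electronic energy at B3LYP-D3(BJ)/def2-SVP in the gas phase, and a barrier is counted from the reactant at its lowest located minimum.

Shifts come ahead of the barriers, one functional and then one basis set at a time. For this saddle point, in electronic energy in the gas phase, the change from B3LYP-D3(BJ)/def2-SVP to PBE0-D3(BJ)/def2-SVP//B3LYP-D3(BJ)/def2-SVP raises the barrier, counted from the reactant at its lowest located minimum, by 3.5 kcal/mol. Swapping the basis set, in electronic energy in the gas phase, the change from B3LYP-D3(BJ)/def2-SVP to PBE0-D3(BJ)/def2-TZVP//B3LYP-D3(BJ)/def2-SVP raises the barrier, counted from the reactant at its lowest located minimum, by 2.7 kcal/mol. Back on the first basis set under a new functional, in electronic energy in the gas phase, the change from B3LYP-D3(BJ)/def2-SVP to ωB97X-D/def2-SVP//B3LYP-D3(BJ)/def2-SVP raises the barrier, counted from the reactant at its lowest located minimum, by 4.9 kcal/mol. And with the second basis set, in electronic energy in the gas phase, the change from B3LYP-D3(BJ)/def2-SVP to ωB97X-D/def2-TZVP//B3LYP-D3(BJ)/def2-SVP raises the barrier, counted from the reactant at its lowest located minimum, by 3.7 kcal/mol.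

Now the barriers themselves, in the same order of levels. For the loss of nitrogen from this bicycle, with the saddle point and the minima on both sides kept as optimised at B3LYP-D3(BJ)/def2-SVP, the barrier in electronic energy above the reactant at its lowest located minimum in the gas phase comes to 7.3 kcal/mol at B3LYP-D3(BJ)/def2-SVP, 10.8 kcal/mol at PBE0-D3(BJ)/def2-SVP, 10.0 kcal/mol at PBE0-D3(BJ)/def2-TZVP, 12.2 kcal/mol at ωB97X-D/def2-SVP and 11.0 kcal/mol at ωB97X-D/def2-TZVP.

Last, the reaction energies, level by level. The calculation gives a -31.6 kcal/mol reaction energy in electronic energy between the separate, relaxed molecules of the two sides at B3LYP-D3(BJ)/def2-SVP in the gas phase. The first single point on the same minima brings a -23.5 kcal/mol reaction energy in electronic energy between the separate, relaxed molecules of the two sides at PBE0-D3(BJ)/def2-SVP//B3LYP-D3(BJ)/def2-SVP in the gas phase. Swapping the basis set, the entry is a -27.0 kcal/mol reaction energy in electronic energy between the separate, relaxed molecules of the two sides at PBE0-D3(BJ)/def2-TZVP//B3LYP-D3(BJ)/def2-SVP in the gas phase. Under the new functional, the first basis set brings a -29.9 kcal/mol reaction energy in electronic energy between the separate, relaxed molecules of the two sides at ωB97X-D/def2-SVP//B3LYP-D3(BJ)/def2-SVP in the gas phase, and the second basis set brings a -34.9 kcal/mol reaction energy in electronic energy between the separate, relaxed molecules of the two sides at ωB97X-D/def2-TZVP//B3LYP-D3(BJ)/def2-SVP in the gas phase.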